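How far does the barrier of the step `[H]/N=[C:5](\[NH2:1])[C:9](N)(N)/[C:7](N)=N/[H]>>N=[C:5]=[C:9](N)N.N=[C:7](N)[NH2:1]` differ from one level of theory to another?

At the saddle point the reacting atoms form a ring of four atoms: N1, C5, C9 and C7. The reactant `[H]/N=[C:5](\[NH2:1])[C:9](N)(N)/[C:7](N)=N/[H]` has C9 as its central carbon, which carries two amino groups and is joined to C5 and C7. Each of these two neighbours bears an imine nitrogen and an amino group, and the amino nitrogen on C5 is N1. In the products `N=[C:5]=[C:9](N)N` and `N=[C:7](N)[NH2:1]`, N1 stands on C7. So C7-N1 forms, C9-C7 breaks and C5-N1 breaks. C9-C5 rises to a double bond. One molecule has become two.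

The saddle point and the minima on both sides were optimised at B3LYP-D3(BJ)/def2-SVP. The other two levels, M06-2X/def2-TZVP and ωB97M-V/def2-TZVP, are single points on those geometries. What does going to each of them do to the barrier? How high is the barrier at each level? And what does the reaction energy come to at each?

Barriers are counted from the minimum at the reactant end of the path; unless something else is named they are given in electronic energy, in the gas phase, at B3LYP-D3(BJ)/def2-SVP. Taking the levels one functional after another, the shift for the step opens with this result: in electronic energy in the gas phase, the change from B3LYP-D3(BJ)/def2-SVP to M06-2X/def2-TZVP//B3LYP-D3(BJ)/def2-SVP moves the barrier, counted from the minimum at the reactant end of the path, by 0.3 kcal/mol, which counts as about the same. For the remaining single-point level, in electronic energy in the gas phase, the change from B3LYP-D3(BJ)/def2-SVP to ωB97M-V/def2-TZVP//B3LYP-D3(BJ)/def2-SVP raises the barrier, counted from the minimum at the reactant end of the path, by 1.8 kcal/mol.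

With both shifts stated, the barriers themselves can stand in the same order: the barrier in electronic energy above the minimum at the reactant end of the path in the gas phase, always with the saddle point and the minima on both sides as optimised at B3LYP-D3(BJ)/def2-SVP, comes to 82.5 kcal/mol at B3LYP-D3(BJ)/def2-SVP, 82.7 kcal/mol at M06-2X/def2-TZVP and 84.2 kcal/mol at ωB97M-V/def2-TZVP.

Now the reaction energies of this step, from the one reactant to the two products. The calculation arrives at a 32.1 kcal/mol reaction energy in electronic energy between the minima at the two ends of the path at B3LYP-D3(BJ)/def2-SVP in the gas phase. Next in the same order stands a 32.9 kcal/mol reaction energy in electronic energy between the minima at the two ends of the path at M06-2X/def2-TZVP//B3LYP-D3(BJ)/def2-SVP in the gas phase. The list closes with a 34.3 kcal/mol reaction energy in electronic energy between the minima at the two ends of the path at ωB97M-V/def2-TZVP//B3LYP-D3(BJ)/def2-SVP in the gas phase.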